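`C/[N+:4]([O-:2])=[CH:6]/C1CC1.C1C[CH:5]=[CH:7]1`

Two bonds have to be made, C6-C7 and O2-C5, in the step `C/[N+:4]([O-:2])=[CH:6]/C1CC1.C1C[CH:5]=[CH:7]1>>C[N:4]1[O:2][C@H:5]2CC[C@H:7]2[C@@H:6]1C1CC1`. No bond has to break outright: C6-N4 drops to a single bond, and C7-C5 drops to a single bond. The step drawn here, read from left to right, is a 1,3-dipolar cycloaddition of a nitrone to an alkene.

On the left, N4 carries the positive charge, a methyl group and O2, which carries the negative charge. N4 is doubly bonded to C6, and C6 holds the cyclopropyl group. The other molecule is cyclobutene, with C5 and C7 as its two alkene carbons. On the right, N4, O2, C5, C7 and C6 make up a five-membered ring, fused to the four-membered ring that came in with the alkene.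

The saddle point and the minima on both sides were optimised at B3LYP-D3(BJ)/def2-SVP. At that saddle point the reacting atoms form a ring of five atoms, in the endo shape: the rest of the alkene's ring, the ring that holds C7 and C5, points to the side of N4. Every other level here is a single point on those geometries. As someone who plans reactions, I read a barrier as a barrier at some level, so I want to see each one. How high is the barrier at the level of the geometry? What do the other levels give on the same structures? How far apart do the numbers sit?

Unless something else is named, an energy here is an electronic energy at B3LYP-D3(BJ)/def2-SVP in the gas phase and a barrier is counted from the separated molecules. For the step as drawn, the starting figure is a barrier of 10.8 kcal/mol at B3LYP-D3(BJ)/def2-SVP in the gas phase, in electronic energy, above the separated molecules. The next single point on those structures brings a barrier of 16.4 kcal/mol at B3LYP-D3(BJ)/def2-TZVP//B3LYP-D3(BJ)/def2-SVP in the gas phase, in electronic energy, above the separated molecules. A different method returns a barrier of 15.1 kcal/mol at M06-2X/6-311+G(d,p)//B3LYP-D3(BJ)/def2-SVP in the gas phase, in electronic energy, above the separated molecules. That method with a second basis set gives a barrier of 17.4 kcal/mol at M06-2X/def2-TZVP//B3LYP-D3(BJ)/def2-SVP in the gas phase, in electronic energy, above the separated molecules. The final single point closes the barriers with a barrier of 17.7 kcal/mol at ωB97X-D/def2-TZVP//B3LYP-D3(BJ)/def2-SVP in the gas phase, in electronic energy, above the separated molecules.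

Now the reaction energies, in the same order of levels. The calculation starts from a -35.5 kcal/mol reaction energy at B3LYP-D3(BJ)/def2-SVP in the gas phase, in electronic energy, between the separate, relaxed molecules of the two sides. Next comes a -28.1 kcal/mol reaction energy at B3LYP-D3(BJ)/def2-TZVP//B3LYP-D3(BJ)/def2-SVP in the gas phase, in electronic energy, between the separate, relaxed molecules of the two sides. The third entry is a -38.8 kcal/mol reaction energy at M06-2X/6-311+G(d,p)//B3LYP-D3(BJ)/def2-SVP in the gas phase, in electronic energy, between the separate, relaxed molecules of the two sides. The fourth is a -36.4 kcal/mol reaction energy at M06-2X/def2-TZVP//B3LYP-D3(BJ)/def2-SVP in the gas phase, in electronic energy, between the separate, relaxed molecules of the two sides. The fifth is a -35.7 kcal/mol reaction energy at ωB97X-D/def2-TZVP//B3LYP-D3(BJ)/def2-SVP in the gas phase, in electronic energy, between the separate, relaxed molecules of the two sides.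

Back to the barrier, and to how far each single point sits from the level of the geometry. Taking them in the same order, set against B3LYP-D3(BJ)/def2-SVP, B3LYP-D3(BJ)/def2-TZVP//B3LYP-D3(BJ)/def2-SVP raises the barrier, counted from the separated molecules, by 5.6 kcal/mol; both barriers are in electronic energy in the gas phase. Next on the page, set against B3LYP-D3(BJ)/def2-SVP, M06-2X/6-311+G(d,p)//B3LYP-D3(BJ)/def2-SVP raises the barrier, counted from the separated molecules, by 4.3 kcal/mol; both barriers are in electronic energy in the gas phase. With the second basis set for that method, set against B3LYP-D3(BJ)/def2-SVP, M06-2X/def2-TZVP//B3LYP-D3(BJ)/def2-SVP raises the barrier, counted from the separated molecules, by 6.6 kcal/mol; both barriers are in electronic energy in the gas phase. For the final entry, set against B3LYP-D3(BJ)/def2-SVP, ωB97X-D/def2-TZVP//B3LYP-D3(BJ)/def2-SVP raises the barrier, counted from the separated molecules, by 6.9 kcal/mol; both barriers are in electronic energy in the gas phase.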